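`CS/[CH:3]=[CH:1]/[CH:9]=[CH2:2].COC(=O)OC[CH:6]=[O:8]`

The question: what does exchanging the methylthio group on C3 of the diene for an acetyl group do to the barrier of its ring-forming addition to an aldehyde, and to the transition state? The methylthio member is drawn as `CS/[CH:3]=[CH:1]/[CH:9]=[CH2:2].COC(=O)OC[CH:6]=[O:8]>>COC(=O)OC[C@@H:6]1[C@H:3](SC)[CH:1]=[CH:9][CH2:2][O:8]1`. Its acetyl partner differs only in the diene, `[CH2:2]=[CH:9]/[CH:1]=[CH:3]/C(C)=O`. In both members the varied group sits directly on C3, an atom that gains a bond to the aldehyde carbon C6. At the other end of the diene, the methylene end C2 takes the aldehyde oxygen O8, so a six-membered ring closes. As drawn, C3-C6 and C2-O8 form, C1-C9 rises to a double bond, and C3-C1, C9-C2 and C6-O8 drop to single bonds.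

The forecaster expected the aldehyde to pair best with an electron-rich diene. The forecaster reasoned that the sulfur lone pair would raise the occupied frontier orbital of the methylthio diene and narrow the gap to the carbonyl. It reasoned that the acetyl group would lower that orbital and widen the gap. The forecaster concluded that the methylthio diene would have the lower barrier, and it also guessed a size for the gap.

Unless something else is named, barriers are counted from the separated molecules and given in electronic energy, in the gas phase, at ωB97M-V/def2-TZVP//B3LYP-D3(BJ)/def2-SVP. On the order of the two members, the blind forecast that the methylthio member would have the lower barrier does not hold: the barrier in electronic energy above the separated molecules at ωB97M-V/def2-TZVP//B3LYP-D3(BJ)/def2-SVP in the gas phase for the acetyl member, 21.2 kcal/mol, is lower than that for the methylthio member, 22.7 kcal/mol. The blind forecast of 3.0 kcal/mol for the gap by which the methylthio member would lie below the other, both barriers taken in electronic energy above the separated molecules at ωB97M-V/def2-TZVP//B3LYP-D3(BJ)/def2-SVP in the gas phase, came out 4.5 kcal/mol too large. Counted directly from one member to the other, the barrier in electronic energy above the separated molecules at ωB97M-V/def2-TZVP//B3LYP-D3(BJ)/def2-SVP in the gas phase of the acetyl member lies 1.5 kcal/mol below that of the methylthio member.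

Now the two transition states. Both are endo, with the reacting atoms in a ring of six atoms, and that of the acetyl member is s-trans. Bond orders are Wiberg bond orders in the IAO basis, at B3LYP-D3(BJ)/def2-SVP. The bond to ask about is C3-C6, on the carbon that carries the group, and then C2-O8. C3-C6 and C2-O8 are about equally far along at the transition state of the methylthio member, and at the transition state of the acetyl member, C2-O8 and C3-C6 are about equally far along. The two members are about the same in the mean share of their change in bond order that the two forming bonds have made, the share of its change in bond order that C3-C6 has made, the share of its change in bond order that C2-O8 has made and the synchronicity, all at the transition state. The transition state is central in both members.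

At the end of the step, the reaction energy in electronic energy between the separate, relaxed molecules of the two sides at ωB97M-V/def2-TZVP//B3LYP-D3(BJ)/def2-SVP in the gas phase for the methylthio member, -28.5 kcal/mol, is lower than that for the acetyl member, -25.8 kcal/mol. The same structures carry another pair of barriers. The methylthio member has a barrier of 16.2 kcal/mol in electronic energy above the separated molecules at B3LYP-D3(BJ)/def2-SVP in the gas phase for the methylthio member. The acetyl member has a barrier of 15.2 kcal/mol in electronic energy above the separated molecules at B3LYP-D3(BJ)/def2-SVP in the gas phase for the acetyl member.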